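`FC(F)[C:6]#[N+:5][S-:3].COC[CH:9]=[C:7](C)C`

A difluoromethyl group sits on C6 of `FC(F)[C:6]#[N+:5][S-:3]`. C6 is triply bonded to N5, which bears a positive charge, and N5 is joined to S3, which bears a negative charge and has nothing else attached. The other molecule, `COC[CH:9]=[C:7](C)C`, is an alkene with its double bond between C7 and C9. C7 carries two methyl groups and no hydrogen. C9 carries one hydrogen and a methoxymethyl group, a methylene joined to an ether oxygen that ends in a methyl. The chain of S3, N5 and C6 adds across the double bond in a single drawn step: C6-C7 forms at one end of the chain and S3-C9 forms at the other. C7-C9 drops to a single bond, C6-N5 goes from a triple to a double bond, and the formal charges on N5 and S3 are gone. The product `COC[C@H:9]1[S:3][N:5]=[C:6](C(F)F)[C:7]1(C)C` holds a new five-membered ring. C7 now has four carbon neighbours, and C9 is drawn as a stereocentre.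

The numbers of 41 reactions of our own computing, each, as drawn, a 1,3-dipolar cycloaddition of a nitrile sulfide to an alkene, stand together on a card (a summary in numbers, counted over reactions of one class) of this reaction's class; these reactions all pair a nitrile sulfide with a trisubstituted alkene; each holds 13 to 18 non-hydrogen atoms in all. The level is ωB97M-V/def2-TZVP//B3LYP-D3(BJ)/def2-SVP in the gas phase, the energies are electronic, and a barrier counts from the separated molecules. The barriers on the card centre on a median of 9.8 kcal/mol and, for eight of ten, stay between 6.9 kcal/mol and 12.0 kcal/mol. The card checks itself: one member is left out and estimated by the median of the rest, and so each in turn; the mean miss is 1.8 kcal/mol, and for 49% of the members the estimate comes within two kcal/mol. The estimate for this reaction is 9.8 kcal/mol: the median of the members beside it. This reaction's barrier from the calculation itself is 7.9 kcal/mol. That lies inside the span of the card's middle eight tenths. The estimate came out 1.9 kcal/mol too high, a miss about as large as the card's mean error of 1.8 kcal/mol. At the saddle point, for C6-C7 the card's middle eight tenths run from 2.19 Å to 2.26 Å, the card's estimate is 2.21 Å, the calculated length 2.35 Å; for S3-C9 the card's middle eight tenths run from 2.79 Å to 3.00 Å, the card's estimate is 2.87 Å, the calculated length 2.79 Å.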